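The bonds that form and break come first, in the step from the ruthenium ethylidene alkene complex to the ruthenacyclobutane: `[Ru:3]<-1(<-[CH:2](C[C@@]2(C(=O)S[C@@H](C)C2=O)C)=[CH2:1]1)(<-[P:5](C1CCCCC1)(C1CCCCC1)C1CCCCC1)(=[CH:4]C)([Cl])[Cl]>>[Ru:3]1([C@H:2]([CH2:1][C@@H:4]1C)C[C@]1(C([C@@H](SC1=O)C)=O)C)(<-[P:5](C1CCCCC1)(C1CCCCC1)C1CCCCC1)([Cl])[Cl]`

As drawn, C4-C1 forms; the side-on hold of the alkene gives way to a bond from C2 to Ru3. What happens here is the closure of a four-membered ring from a ruthenium carbene and a bound alkene. At the start Ru3 carries tricyclohexylphosphine and two chloride ligands. The ethylidene at C4 carries a methyl group. C1 and C2 are the alkene carbons, with C1 as the unsubstituted end, and C2 carries a methylene arm that ends in a thiolactone ring. The members of the new ring are Ru3, C2, C1 and C4. The drawing omits it, but at the end C1 is in contact with Ru3. OrbMol v2 (a neural network potential) provided the geometries and energies; OrbMol v2 was fitted to ωB97M-V/def2-TZVPD, and a small network taught at that level on similar steps corrected both geometries and energies. All three points were treated as singlets.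

The forecaster saw the structures, the type of step, the method and a remark on the start, but no number. The forecaster reasoned that C1, the unsubstituted end of the terminal alkene, was the unhindered carbon to attack C4, which left C2 on the metal and C1 at the beta position of the ring. It judged this the regiochemistry of productive closure, one that spared the new carbon-carbon bond from crowding. It reasoned that the phosphine, a weaker donor than a strongly donating carbene ligand, stabilised the metallacycle less well, though it mistakenly called that electron-poor complex electron-rich, and it expected a modest barrier with closure slightly uphill. It also expected the methyl on C4 and the arm on C2 to press on the cyclohexyl groups and chlorides as the geometry reorganised, and it judged that this strain lifted the barrier a little above that of the simplest ethylene case. It reasoned that a new carbon-carbon sigma bond, gained at the expense of a pi bond and the metal-carbon double bond, offset much of that cost. With closure slightly endothermic, it placed the saddle point central to slightly late.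

How high is the climb to the saddle point? Counting starts at the starting minimum, with gas-phase electronic energy. The forward direction carries a barrier that comes to 1.1 kcal/mol. One starting conformer lies behind the barrier. The second minimum sits 2.7 kcal/mol below the first, which leaves 3.8 kcal/mol for the reverse step. In one direction, forward or back, the barrier is near the error of the method. Zero-point energy is left out of the electronic energies.

The geometry follows. C4-C1 runs from 2.11 Å at the top to 1.60 Å at the finish. At the top C2-C1 reads 1.41 Å; it is 1.35 Å at the outset and 1.57 Å at the finish. Ru3-C4 moves from 1.81 Å at the outset to 1.85 Å at the top and to 1.95 Å at the finish. Ru3-C2 is 2.14 Å at the top and 1.96 Å at the finish, and Ru3-C1 is 2.27 Å at the top and 2.20 Å at the finish. At the top the angle C4-Ru3-C2 comes to 98°; it is 115° at the outset and 89° at the finish. Ru3-P5 moves from 2.34 Å through 2.39 Å at the top to 2.40 Å. Just this step of the cycle was computed.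

The verdicts remain. The guess of 9.0 kcal/mol for the barrier lay 7.9 kcal/mol too high. The guess of 2.0 kcal/mol for the end minus the start proved 4.7 kcal/mol too high. On C4-C1 in the transition structure the forecaster said 2.15 Å, which is 0.04 Å too long.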